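Read as drawn, `C[S@@:6](=O)[O:7][CH2:1][C:4](c1ccccc1)=[CH2:3]>>C[S:6](=O)([CH2:3][C:4](c1ccccc1)=[CH2:1])=[O:7]` places a methyl group and a doubly bonded oxygen on the sulfur S6, beside O7, which links S6 to the methylene carbon C1. As drawn, from left to right, this step is a [2,3] rearrangement of an allyl sulfinate to an allyl sulfone. The neighbour of C1 is C4, a carbon that carries the phenyl group and a double bond to the terminal methylene C3. S6 is drawn with a defined configuration in the reactant and with none in the product. The reacting atoms make up the chain S6, O7, C1, C4, C3, with S6 and C3 as its two ends, and at the saddle point they form a ring of five atoms. The new bond C3-S6 forms and C1-O7 breaks. C3-C4 drops to a single bond, C4-C1 rises to a double bond, and O7-S6 rises to a double bond. In the product `[CH2:1]=[C:4]([CH2:3][S:6](C)(=O)=[O:7])c1ccccc1`, S6 bears two doubly bonded oxygens and C3, C3 is a methylene between S6 and C4, and C1 is the terminal methylene. Electronic energies in the gas phase, barriers from the reactant at its lowest located minimum; both levels on geometries from B3LYP-D3(BJ)/def2-SVP. The barrier of this step: 36.1 kcal/mol at B3LYP-D3(BJ)/def2-SVP; 28.8 kcal/mol at B3LYP-D3(BJ)/def2-TZVP; the move, -7.3 kcal/mol. For that change the class's median is -7.1 kcal/mol over 98 steps computed alike; eight of ten lie between -7.8 kcal/mol and -6.1 kcal/mol; this step lies inside that span. On a next step computed alike the B3LYP-D3(BJ)/def2-SVP barrier and the class's median together estimate the barrier that B3LYP-D3(BJ)/def2-TZVP would give, allowance 1.0 kcal/mol: eight of ten or more of the counted steps lay inside. With no median added, this step's two barriers, 36.1 kcal/mol and 28.8 kcal/mol, are 7.3 kcal/mol apart; the class's median added gives a sum of 29.0 kcal/mol, 0.2 kcal/mol away: within the allowance. This step belongs to the 98 steps counted.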